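A: On seeing `CC(=C=O)C/C=C\N`, the forecaster thought of an internal cycloaddition of the ketene unit onto the amine-bearing double bond. The labelled reaction is `C[C:2](C/[CH:1]=[CH:4]\N)=[C:8]=O>>C[C@@:2]12C[C@@H:1]1[C@H:4](N)[C:8]2=O`.

B: Read me the connectivity.

A: C2 carries a methyl group and is doubly bonded to C8, the carbon that holds the oxygen. One methylene joins C2 to C1. C1 is doubly bonded to C4, and C4 bears the amino group. Two bonds are new in `C[C@@:2]12C[C@@H:1]1[C@H:4](N)[C:8]2=O`. C2-C1 forms and gives a three-membered ring. C4-C8 forms and gives a four-membered ketone ring that shares C2-C1 with the small one.

B: What did the forecaster make of the pairing of atoms?

A: The forecaster reasoned that C8 should be the electrophilic site of the ketene. It reasoned that the alkene should be nucleophilic at the carbon remote from nitrogen, which would be C1. The forecaster argued that the tether would force C8 onto C4 and C2 onto C1, so that the usual polarity match would be inverted. It thought that the amino group could help only weakly. The forecaster expected this mismatch and the cost of building the small ring to push the barrier above that of an ordinary ketene and alkene addition.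

B: And the geometry of the saddle point?

A: The forecaster reasoned that the methylene would already hold C2 and C1 near each other, so that this distance should shorten only moderately. It expected the contact of C4 with C8 to be the tighter of the two at the transition state. The forecaster argued that a demanding product and a costly climb should give a late transition state.

B: Then the calculation. Where do the two new bonds stand at the top?

A: The four reacting atoms form a ring there, and the calculation gives C2-C1 at 2.14 Å and C4-C8 at 1.82 Å at the transition state. At the end of the path it gives a C2-C1 distance of 1.55 Å at the product end of the path and a C4-C8 distance of 1.56 Å.

B: Lengths alone say little about progress. What about bond orders?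

A: A word on definitions: the charges are IAO charges and the bond orders are of Wiberg's kind, in the IAO basis, at B3LYP-D3(BJ)/def2-SVP. By that count, the bond order of C4-C8 at the transition state, 0.54, is larger than that of C2-C1, 0.26. For the other two bonds of the ring the calculation gives C2-C8 with a bond order of 1.38 at the transition state and C4-C1 with a bond order of 1.26.

B: How far along is each new bond?

A: According to the calculation, C4-C8 has made 60% of its change in bond order, and C2-C1 has made 29% of its change in bond order. For the pair, on average the two forming bonds stand at 44% of their change in bond order.

B: Is there an intermediate between the two closures?

A: As the calculation has it, the path has a single stage, and along the path C2-C1 lags behind C4-C8.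

B: Do the charges say anything about C8 and C1?

A: The calculation puts 0.41 e on C8 at the reactant end of the path and -0.26 e on C1. At the top it finds 0.32 e on C8 at the transition state and -0.06 e on C1.

B: Now the energies. Under which convention?

A: In what comes next, energies are given in electronic energy at ωB97M-V/def2-TZVP//B3LYP-D3(BJ)/def2-SVP in the gas phase, unless something else is named, and a barrier is counted from the minimum at the reactant end of the path. The calculation gives a barrier of 38.4 kcal/mol in electronic energy above the minimum at the reactant end of the path at ωB97M-V/def2-TZVP//B3LYP-D3(BJ)/def2-SVP in the gas phase.

B: Does the choice of functional move that?

A: The calculation shows that on this one geometry the barrier in electronic energy above the minimum at the reactant end of the path in the gas phase comes to 36.8 kcal/mol at B3LYP-D3(BJ)/def2-SVP, 39.7 kcal/mol at M06-2X/def2-TZVP and 38.4 kcal/mol at ωB97M-V/def2-TZVP.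

B: And the balance between the two ends?

A: The calculation gives a reaction energy of 4.3 kcal/mol in electronic energy between the minima at the two ends of the path at ωB97M-V/def2-TZVP//B3LYP-D3(BJ)/def2-SVP in the gas phase.

B: Go through the guesses, one at a time. The height of the climb?

A: On that, the blind forecast of 32.0 kcal/mol for the barrier in electronic energy above the minimum at the reactant end of the path at ωB97M-V/def2-TZVP//B3LYP-D3(BJ)/def2-SVP in the gas phase came out 6.4 kcal/mol too low.

B: The bond of the three-membered ring?

A: There, the blind forecast of 2.15 Å for C2-C1 at the transition state came out 0.01 Å too long, which counts as a hit.

B: The bond of the four-membered ring?

A: Here, the forecast of 1.95 Å for C4-C8 came out 0.13 Å too long, which counts as a hit.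

B: And the place of the saddle point on the path?

A: On its position, the blind forecast that the transition state would be late does not hold: this is a central transition state.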